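`[CH:3]#[N+:1][S-:8].C1C[C:6](=[O:9])C1>>C1C[C:6]2(C1)[S:8][N:1]=[CH:3][O:9]2`

`C[C:3]#[N+:1][S-:8].C1C[C:6](=[O:9])C1>>C[C:3]1=[N:1][S:8][C:6]2(CCC2)[O:9]1`

The pair shown is made of two reactions of a single class: from left to right as drawn, a 1,3-dipolar cycloaddition of a nitrile sulfide to a carbonyl group each time.

Both reactions start from the same ketone, cyclobutanone, with its carbonyl carbon C6 and its oxygen O9. Beside it on the left-hand side stands the nitrile sulfide, a chain of C3, N1 and S8 with a triple bond C3-N1, a positive charge on N1 and a negative charge on S8. The right-hand side of each reaction is a single neutral molecule with a five-membered ring that shares one carbon with the four-membered ring of the ketone. The new ring runs C6, S8, N1, C3, O9. Two bonds are new on the right-hand side, C3-O9 and S8-C6. C3-N1 is a double bond there, O9-C6 drops to a single bond, and both charges are gone. The one group that changes sits on C3, itself an atom whose bonds change: the hydrogen member carries a hydrogen atom there, the methyl member a methyl group. On the left-hand side that group is bonded to C3 at the end of the chain; on the right-hand side it is bonded to C3 in the ring, between N1 and O9.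

A reaction energy is, for both members, the difference between the separate, relaxed molecules of the two sides, left-hand side subtracted from right-hand side; what is compared throughout is the electronic reaction energy in the gas phase; lower means more negative or less positive, and a lower member is named only where the two differ by more than 1.0 kcal/mol; the four numbers rest on the structures optimised at B3LYP-D3(BJ)/def2-SVP.

For the reaction energy at M06-2X/def2-TZVP the calculation returns -36.4 kcal/mol for the hydrogen member and -33.9 kcal/mol for the methyl member: a difference of 2.5 kcal/mol, and the hydrogen member lies lower.

The hydrogen member's reaction energy at ωB97M-V/def2-TZVP amounts to -39.4 kcal/mol, the methyl member's to -37.8 kcal/mol; the two differ by 1.6 kcal/mol, with the hydrogen member the lower.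

The difference, the methyl member's reaction energy less the hydrogen member's, is what a formal exchange would cost or give: the methyl member's reaction forwards together with the hydrogen member's backwards.

On going from M06-2X/def2-TZVP to ωB97M-V/def2-TZVP the reaction energy of the hydrogen member shifts by -3.0 kcal/mol, the one of the methyl member by -3.9 kcal/mol; with its sign, the difference is +2.5 kcal/mol before and +1.6 kcal/mol after the change, 0.9 kcal/mol apart.

From 36 reactions of this class 38 pairs were formed and counted: the median sizes are 4.0 kcal/mol for the shift of a reaction energy and 0.7 kcal/mol for the change of a difference; in eight pairs out of ten the change stays at 1.0 kcal/mol or less; for the 34 pairs that can be ranked at M06-2X/def2-TZVP, the ranking at ωB97M-V/def2-TZVP is the same in 30, reversed in none and too close to call in 4; that count includes this pair.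

For one more pair from the class, take the difference as it stands at M06-2X/def2-TZVP and use that value at ωB97M-V/def2-TZVP: eight pairs out of ten stay within 1.0 kcal/mol; of the 34 ranked pairs the ranking survives in 30; one reaction energy alone shifts by 4.0 kcal/mol in the median, at least double the 0.7 kcal/mol of a difference; the 1.0 kcal/mol reflects how the differences scatter, not how accurate either level is.

For this pair the rule is off by 0.9 kcal/mol, a miss within the 1.0 kcal/mol that covers eight pairs in ten; at M06-2X/def2-TZVP as at ωB97M-V/def2-TZVP, the lower reaction energy belongs to the hydrogen member.

How often such an estimate holds was counted on some computed cases of the class; for further cases it may hold less often.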